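The bonds to make and break are named by their atom labels in the reaction as drawn: `COC(=O)[c:1]1c(=O)o[cH:8][cH:5][cH:4]1.C/[CH:3]=[CH:6]/C(F)(F)F>>COC(=O)[C@@:1]12C(=O)O[C@@H:8]([CH:5]=[CH:4]1)[C@H:6](C(F)(F)F)[C@H:3]2C`. The step drawn here, read from left to right, is a Diels-Alder reaction of a 2-pyrone with an alkene. Two bonds form, C1-C3 and C8-C6, and each joins the pyrone to the alkene. C3-C6 drops to a single bond. In the pyrone, C1-C4 drops to a single bond, C5-C8 drops to a single bond, and C4-C5 rises to a double bond. Nothing leaves either molecule, and no pair of atoms bonded at the start ends up apart. The pyrone is a six-membered ring that holds one ring oxygen and a ring carbonyl group. The alkene is an open chain with a methyl group at one end of its double bond and a trifluoromethyl group at the other, the two groups trans as drawn. C1, which bears the methyl ester group, takes C3, which bears the methyl group. C8, which stands beside the ring oxygen, takes C6, which bears the trifluoromethyl group. The product is a single bridged bicycle with C1 and C8 as its bridgeheads, joined through C4-C5, through C3-C6, and through the carbonyl carbon and the ring oxygen. C1 carries no hydrogen on either side of the step. C1, C3, C6 and C8 are stereocentres in the product, each drawn with one configuration. The geometries, the harmonic frequencies and the energies all come from one level, B3LYP-D3(BJ)/def2-SVP in the gas phase; throughout this class two molecules become one; both reaction energies are differences between the separate, relaxed molecules of the two sides, product side less reactant side; free energies are for ideal gases at 298.15 K, each species at 1 atm. A correction of +19.9 kcal/mol leads from this step's reaction energy of -26.7 kcal/mol in electronic energy to -6.8 kcal/mol in free energy. Two molecules end as one, so free motion has turned into vibration: the entropy term alone comes to +16.6 kcal/mol; zero-point energy and thermal enthalpy make up the other +3.3 kcal/mol of the correction. Taking every class together, over 22,021 computed steps in which two molecules become one, none larger than 28 non-hydrogen atoms, the corrections centre on a median of +18.1 kcal/mol, with four in five between +16.1 kcal/mol and +19.7 kcal/mol; a step of an unknown class can go by this: add 18.1 kcal/mol to its electronic reaction energy, give or take 2.0 kcal/mol. That margin comes from the classes counted, most of them cycloadditions, and does not hold for every class: many steps that join two molecules add only about 15 kcal/mol. In this class by itself 317 steps are counted: a median correction of +18.8 kcal/mol, with four in five from +18.1 kcal/mol to +19.5 kcal/mol; this step's own correction lies over that range. On a further step of the class the estimate of the reaction energy in free energy is its electronic reaction energy plus 18.8 kcal/mol, give or take 0.7 kcal/mol, as far as that range reaches from the median; neither margin says how accurate a reaction energy is at this level: each measures the spread of the correction. For this step the count of molecules alone leads to -8.6 kcal/mol, the calculation to -6.8 kcal/mol: a gap of 1.8 kcal/mol, inside the count's margin of 2.0 kcal/mol. The class's rule on this step: -26.7 kcal/mol plus 18.8 kcal/mol gives -7.9 kcal/mol, 1.1 kcal/mol from the computed -6.8 kcal/mol, outside the class's margin of 0.7 kcal/mol; on this step the class's rule is the closer of the two.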